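`C[Si](C)(C)[CH:8]=[N+:7]=[N-:3].FC(F)(F)[C:6]#[CH:4]`

The ring of atoms in which the bonds change has five members at the saddle point, C8, N7, N3, C6 and C4, and all five are labelled in the reaction as drawn: `C[Si](C)(C)[CH:8]=[N+:7]=[N-:3].FC(F)(F)[C:6]#[CH:4]>>C[Si](C)(C)[C@@H:8]1[N:7]=[N:3][C:6](C(F)(F)F)=[CH:4]1`. The step drawn here, read from left to right, is a 1,3-dipolar cycloaddition of a diazo compound to an alkyne.

On the left stand two reagents. The diazo compound is `C[Si](C)(C)[CH:8]=[N+:7]=[N-:3]`. Its chain of three atoms runs C8, N7, N3: C8 is double-bonded to N7, and N7 is double-bonded to N3, with a formal plus charge on N7 and a formal minus charge on the terminal nitrogen N3. C8 carries one hydrogen and a trimethylsilyl group, whose silicon holds three methyl groups. The alkyne is `[CH:4]#[C:6]C(F)(F)F`. Its triple bond is C4-C6. C4 is the terminal carbon and carries one hydrogen; C6 carries the trifluoromethyl group, three fluorines on one carbon.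

Now read across the arrow. Two bonds form, and each links an end of the diazo chain to an alkyne carbon. The new bond C8-C4 puts the silyl-bearing carbon onto the hydrogen-bearing alkyne carbon. The new bond N3-C6 puts the terminal nitrogen onto the carbon with the trifluoromethyl group. C8-N7 drops to a single bond. C4-C6 drops to a double bond.

What is new in the product `C[Si](C)(C)[C@H:8]1[CH:4]=[C:6](C(F)(F)F)[N:3]=[N:7]1` is a closed ring of five atoms, drawn neutral, with no formal charge on either nitrogen. C8 is now a ring carbon with four different neighbours, hydrogen, silicon, N7 and C4, and the drawing gives it one defined configuration. C4 keeps its hydrogen, and C6 keeps its trifluoromethyl group.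

Both barriers count from the separated molecules, at B3LYP-D3(BJ)/def2-SVP in the gas phase, with geometries and harmonic frequencies of that level; in this class two molecules meet at the saddle point. The energy that vibrations keep at absolute zero, the zero-point energy, differs between starting point and saddle point: that difference is added. In electronic energy 7.9 kcal/mol, with zero-point energy 8.8 kcal/mol: this reaction's correction comes to +0.9 kcal/mol. In the 227 reactions counted for this class the median correction is +0.8 kcal/mol, four in five from +0.5 kcal/mol to +1.2 kcal/mol. Among these reactions a correction of +0.8 kcal/mol brought the electronic barrier to the one with zero-point energy, within a margin of 0.4 kcal/mol, in at least four cases in five. Here: 8.7 kcal/mol by the sum, 8.8 kcal/mol by the calculation: 0.1 kcal/mol apart, inside the margin.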